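Groups first, in `C[C:7]#[CH:3].C1CC([S:2][OH:9])C1>>C[C:7](=[CH2:3])[S@:2](C1CCC1)=[O:9]`: C7 carries a methyl group and C3 carries one hydrogen, and these two carbons are the ends of the triple bond in propyne, one of the reactants. The other reactant is a sulfenic acid. Its sulfur, S2, carries a cyclobutyl group on one side and O9 on the other, and H9 sits on O9. The cyclobutyl ring has four carbons, all saturated. In the reaction H9 moves from oxygen to carbon: O9-H9 breaks and C3-H9 forms at the terminal alkyne carbon. Sulfur goes to the other alkyne carbon, where the new bond C7-S2 forms. The product is a sulfoxide: C3 is now a methylene end, C3-C7 is a double bond where the alkyne had a triple one, and O9 is drawn doubly bonded to S2.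

The numbers of 38 reactions of our own computing, each, as drawn, a syn addition of a sulfenic acid to an alkyne over five centres, giving the vinyl sulfoxide, stand together on a card (a summary in numbers, counted over reactions of one class) of this reaction's class; they all pair ethyne or a terminal alkyne with methanesulfenic acid or another sulfenic acid; in all they have 5 to 9 non-hydrogen atoms. From member to member of the card the group on the triple bond and the group on the sulfur of a sulfenic acid change. At ωB97M-V/def2-TZVP//B3LYP-D3(BJ)/def2-SVP in the gas phase, all energies are electronic; a barrier counts from the separated molecules. The card's median barrier is 13.2 kcal/mol, and eight of ten of its barriers lie between 8.6 kcal/mol and 15.7 kcal/mol. With each member left out in turn, the median of the others misses its barrier by 1.9 kcal/mol on the mean and comes within two kcal/mol for 61% of them. The estimate for this reaction is 13.1 kcal/mol: the median of the members beside it. For this reaction the calculation gives a barrier of 13.6 kcal/mol. Against the card's middle eight tenths this barrier lies inside the span. The estimate missed by 0.5 kcal/mol, too low; that is smaller than the card's mean error of 1.9 kcal/mol. At the saddle point, in eight of ten of the card's reactions C3-H9 measures between 1.43 Å and 1.59 Å; the card's estimate is 1.46 Å, the calculated length 1.45 Å; in eight of ten of the card's reactions C7-S2 measures between 2.32 Å and 2.42 Å; the card's estimate is 2.38 Å, the calculated length 2.39 Å; in eight of ten of the card's reactions O9-H9 measures between 1.08 Å and 1.17 Å; the card's estimate is 1.15 Å, the calculated length 1.16 Å.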